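Take the drawing and trust nothing else yet: `N#C[C:6]1=[C:8](C#N)[C@:3]2(c3cc(F)cc(F)c3)[CH:10]=[CH:5][C@H:11]1[CH2:1][CH2:2]2>>N#C[c:6]1[c:8](C#N)[c:3](-c2cc(F)cc(F)c2)[cH:10][cH:5][cH:11]1.[CH2:1]=[CH2:2]`. On the left, C3 carries the difluorophenyl group, and its neighbour C8 carries a cyano group. C6, joined to C8 by the double bond, carries the second cyano group. C11 carries a hydrogen atom and no further substituent, and its neighbours are C6, C5 and C1. The C5-C10 double bond has hydrogen atoms as its substituents. The two methylene carbons C1 and C2 bridge C3 and C11. What has to change? Two bonds break, C3-C2 and C11-C1, and C1-C2 rises to a double bond. The product ring has six carbons and keeps both cyano groups and the difluorophenyl group.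

As drawn, from left to right, this step is a retro-Diels-Alder loss of an alkene from a bicyclooctadiene to an arene.

What must be known before any barrier means anything? Where the geometries came from. The saddle point and the minima on both sides were optimised at B3LYP-D3(BJ)/def2-SVP in the gas phase, and each other level here is a single point on those geometries. That leaves three open questions. How high is the barrier at the geometry's own level, what does each other level give, and how far does each stand from the geometry's own number?

Energies are given in electronic energy at B3LYP-D3(BJ)/def2-SVP in the gas phase, unless something else is named, and a barrier is counted from the reactant at its lowest located minimum. For this step the calculation gives a barrier in electronic energy above the reactant at its lowest located minimum at B3LYP-D3(BJ)/def2-SVP in the gas phase that comes to 30.1 kcal/mol. What is the number with the dispersion term taken off? The step then has a barrier in electronic energy above the reactant at its lowest located minimum at B3LYP/def2-SVP//B3LYP-D3(BJ)/def2-SVP in the gas phase that comes to 31.0 kcal/mol. And with the other basis set? The calculation arrives at a barrier in electronic energy above the reactant at its lowest located minimum at B3LYP-D3(BJ)/def2-TZVP//B3LYP-D3(BJ)/def2-SVP in the gas phase that comes to 27.6 kcal/mol. One level remains to be checked. There the step carries a barrier in electronic energy above the reactant at its lowest located minimum at ωB97M-V/def2-TZVP//B3LYP-D3(BJ)/def2-SVP in the gas phase that comes to 36.7 kcal/mol.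

The barrier says nothing about the balance between the two sides, and that needs its own check, level by level. The step comes out with a 0.0 kcal/mol reaction energy in electronic energy between the separate, relaxed molecules of the two sides at B3LYP-D3(BJ)/def2-SVP in the gas phase. Next in line stands a -8.9 kcal/mol reaction energy in electronic energy between the separate, relaxed molecules of the two sides at B3LYP/def2-SVP//B3LYP-D3(BJ)/def2-SVP in the gas phase. The third entry is a -6.1 kcal/mol reaction energy in electronic energy between the separate, relaxed molecules of the two sides at B3LYP-D3(BJ)/def2-TZVP//B3LYP-D3(BJ)/def2-SVP in the gas phase. The remaining entry is a 3.9 kcal/mol reaction energy in electronic energy between the separate, relaxed molecules of the two sides at ωB97M-V/def2-TZVP//B3LYP-D3(BJ)/def2-SVP in the gas phase.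

How far, then, does each barrier stand from the geometry's own number, and in which direction? Start with the dispersion term. At B3LYP-D3(BJ)/def2-SVP, in electronic energy, the D3(BJ) dispersion term moves the barrier, counted from the reactant at its lowest located minimum, by 0.9 kcal/mol, which counts as about the same. What about the other basis set? Going from B3LYP-D3(BJ)/def2-SVP to B3LYP-D3(BJ)/def2-TZVP//B3LYP-D3(BJ)/def2-SVP, in electronic energy in the gas phase, lowers the barrier, counted from the reactant at its lowest located minimum, by 2.5 kcal/mol. And the remaining level? Going from B3LYP-D3(BJ)/def2-SVP to ωB97M-V/def2-TZVP//B3LYP-D3(BJ)/def2-SVP, in electronic energy in the gas phase, raises the barrier, counted from the reactant at its lowest located minimum, by 6.6 kcal/mol.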